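How far apart do the two barriers of this step stand, and what margin do I keep for a further step of its class?

Let us start with what the drawing puts on the reacting atoms: `C[N+:4](=[CH2:9])[N-:8]C(=O)C(F)(F)F.CS[C:2]#[C:6]C>>CS[C:2]1=[C:6](C)[N:8](C(=O)C(F)(F)F)[N:4](C)[CH2:9]1`. The step drawn here, read from left to right, is a 1,3-dipolar cycloaddition of an azomethine imine to an alkyne.

One molecule, `C[N+:4](=[CH2:9])[N-:8]C(=O)C(F)(F)F`, has a reacting chain of three atoms: C9, N4 and N8. C9 is a methylene end with two hydrogens, joined by a double bond to N4. N4 carries a methyl group and the formal positive charge. N8, singly bonded to N4, carries the formal negative charge and a trifluoroacetyl group, attached through its carbonyl carbon. The other molecule, `CS[C:2]#[C:6]C`, has a triple bond between C2 and C6. C2 bears a methylthio group, attached through sulfur, and C6 bears a methyl group. Neither molecule contains a ring.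

Two bonds must form. C9-C2 joins the methylene end to the sulfur-bearing alkyne carbon, and N8-C6 joins the acylated nitrogen to the methyl-bearing alkyne carbon. C9-N4 drops to a single bond, and C2-C6 drops to a double bond.

What is new in the product, `CS[C:2]1=[C:6](C)[N:8](C(=O)C(F)(F)F)[N:4](C)[CH2:9]1`, is a five-membered ring of C2, C6, N8, N4 and C9, closed by those two new bonds, and the loss of both formal charges, which leaves N4 and N8 neutral.

In this class two molecules meet at the saddle point; level, geometries and harmonic frequencies: B3LYP-D3(BJ)/def2-SVP; ideal gases, 298.15 K, 1 atm each; barriers count from the separated molecules. A Gibbs free energy of activation adds to the electronic barrier the changes in zero-point energy, thermal enthalpy and, times minus the temperature, entropy. This step has an electronic barrier of 8.4 kcal/mol; in free energy it stands at 23.3 kcal/mol: a correction of +14.9 kcal/mol. Taken alone the entropy term amounts to +14.5 kcal/mol; joining two freely moving molecules into one unit at the saddle point trades translation and rotation for vibration. Over 392 counted steps of the class: a median correction of +13.9 kcal/mol, +12.7 kcal/mol to +15.4 kcal/mol for four in five; this step's correction lies inside that range. The class's lesson for a further step: electronic barrier plus 13.9 kcal/mol for the barrier in free energy; a margin of 1.5 kcal/mol covered at least four in five counted steps. The rule's answer for this step is 22.3 kcal/mol, the calculated barrier 23.3 kcal/mol; they part by 1.0 kcal/mol: inside the margin.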